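`[H]/[N:6]=[N:4]\C.C[CH:8](C)[CH3:1]`

I begin with what is drawn. Isobutane, `C[CH:8](C)[CH3:1]`, is the same in both reactions. C8 carries H8 and three carbon neighbours, one of which is C1. C1 carries H1. The other reactant has a nitrogen-nitrogen double bond, N4 to N6. N6 carries a hydrogen in both members. N4 carries the group that varies: a methyl group in `[H]/[N:6]=[N:4]\C`, an iminomethyl group in `[H]/N=C\[N:4]=[N:6]/[H]`. The change therefore sits directly on an atom that receives a new bond.

I write the step for the methyl member: `[H]/[N:6]=[N:4]\C.C[CH:8](C)[CH3:1]>>C[C:8](C)=[CH2:1].C[NH:4][NH2:6]`. N4-H8 forms and N6-H1 forms. H8-C8 breaks and H1-C1 breaks. C8-C1 rises to a double bond, and N4-N6 drops to a single bond. The reacting atoms form a ring of six atoms at the transition state. The iminomethyl (cis) member has the same list of bonds, `[H]/N=C\[N:4]=[N:6]/[H].C[CH:8](C)[CH3:1]>>C[C:8](C)=[CH2:1].[H]/N=C\[NH:4][NH2:6]`.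

What would one say from the structures alone? The forecaster reasoned that H8 would go to N4 with some transfer of charge from the alkane. It thought that a methyl group on N4 would donate weakly and would leave N4 a little less ready to take H8. The forecaster argued that the imine double bond would conjugate with the azo unit and would pull density from N4. It expected this to outweigh any conjugation given up in the reactant. The forecaster therefore expected the iminomethyl member to have the lower barrier, and it expected a moderate gap.

I need energies now, and I fix the convention: what follows is electronic energy at B3LYP-D3/TZVP in the gas phase wherever nothing else is named, with each barrier counted from the separate reactants, each as the data set optimised it on its own. The energies are the RGD1 data set's own, at B3LYP-D3/TZVP; the set assigned each saddle point to its reaction with a trained classifier and reports no path followed from any of them at a DFT level; bond orders and charges are ours, at B3LYP-D3(BJ)/def2-SVP on the data set's geometries. On which barrier lies where: the blind forecast that the iminomethyl (cis) member would have the lower barrier holds: the barrier in electronic energy at B3LYP-D3/TZVP in the gas phase (above the separate reactants, each as the data set optimised it on its own) for the methyl member, 42.0 kcal/mol, is higher than that for the iminomethyl (cis) member, 36.4 kcal/mol. As a difference, the barrier in electronic energy at B3LYP-D3/TZVP in the gas phase (above the separate reactants, each as the data set optimised it on its own) of the iminomethyl (cis) member lies 5.6 kcal/mol below that of the methyl member. The blind forecast of 3.0 kcal/mol for the gap by which the iminomethyl (cis) member would lie below the other, both barriers taken in electronic energy at B3LYP-D3/TZVP in the gas phase (above the separate reactants, each as the data set optimised it on its own), came out 2.6 kcal/mol too small.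

I turn to the two saddle points. One definition before any share: by bond order is meant the Wiberg bond order in the IAO basis, at B3LYP-D3(BJ)/def2-SVP on the data set's geometries. The varied group stands on N4. I ask about the bond to N4 at once: the share of its change in bond order that N4-H8 has made at the transition state of the methyl member, 69%, and the share of its change in bond order that H8-N4 has made at the transition state of the iminomethyl (cis) member, 68%, are about the same. Its partner on the carbon side comes next: the share of its change in bond order that H8-C8 has made at the transition state of the methyl member, 70%, and the share of its change in bond order that C8-H8 has made at the transition state of the iminomethyl (cis) member, 69%, are about the same. Then the other hydrogen, at N6: the share of its change in bond order that N6-H1 has made at the transition state of the methyl member, 40%, is larger than the share of its change in bond order that H1-N6 has made at the transition state of the iminomethyl (cis) member, 32%. For the bond that H1 gives up, the share of its change in bond order that C1-H1 has made at the transition state of the iminomethyl (cis) member, 33%, is smaller than the share of its change in bond order that H1-C1 has made at the transition state of the methyl member, 41%.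

Inside each member I compare the two forming bonds. At the transition state of the methyl member, N6-H1 is less advanced than N4-H8. At the transition state of the iminomethyl (cis) member, H8-N4 is further along than H1-N6. How evenly do the four bonds change? The synchronicity at the transition state of the iminomethyl (cis) member, 0.76, is smaller than that at the transition state of the methyl member, 0.83. Averaged over the four, the mean share of their change in bond order that the four forming and breaking bonds have made at the transition state of the methyl member, 55%, and that at the transition state of the iminomethyl (cis) member, 50%, are about the same. On position, the transition state is central in both members. I finish with the product side: the reaction energy in electronic energy at B3LYP-D3/TZVP in the gas phase (between the molecules of the two sides, each as the data set optimised it on its own) for the iminomethyl (cis) member, -10.2 kcal/mol, is lower than that for the methyl member, 2.0 kcal/mol.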